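`FC(F)[C:4]#[N+:6][S-:8].COC[C:1](c1ncco1)=[O:3]`

C4-O3 and S8-C1 are the two bonds to be made, and no bond is drawn as broken, in `FC(F)[C:4]#[N+:6][S-:8].COC[C:1](c1ncco1)=[O:3]>>COC[C@@:1]1(c2ncco2)[S:8][N:6]=[C:4](C(F)F)[O:3]1`

As drawn, from left to right, this step is a 1,3-dipolar cycloaddition of a nitrile sulfide to a carbonyl group.

What are the two molecules on the left? The nitrile sulfide `FC(F)[C:4]#[N+:6][S-:8]` is an open chain of three atoms, C4, N6 and S8. C4 is triply bonded to N6, N6 carries a formal positive charge, and S8 carries a formal negative charge. The other molecule, `COC[C:1](=[O:3])c1ncco1`, is a ketone with its carbonyl group between C1 and O3.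

What is the molecule on the right? The product `COC[C@:1]1(c2ncco2)[O:3][C:4](C(F)F)=[N:6][S:8]1` contains a new five-membered ring made of two carbons, one oxygen, one nitrogen and one sulfur. Read round that ring, the atoms run C1, S8, N6, C4, O3 and back to C1. The product carries no formal charge.

What becomes of the multiple bonds? O3-C1 drops to a single bond. C4-N6, a triple bond on the left, is drawn as a double bond on the right.

What sits at the reacting atoms? C1 bears a methoxymethyl group and an oxazole ring, bonded through the ring carbon between the ring nitrogen and the ring oxygen. With O3 and S8 attached, C1 has four different substituents, and the product is drawn as one configuration at that centre. C4 bears a difluoromethyl group, and its neighbours on the right are that group, N6 and O3.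

Electronic energies in the gas phase are used throughout; each reaction energy is taken between the separate, relaxed molecules of the two sides; both levels are run on one set of geometries, from B3LYP-D3(BJ)/def2-SVP.

From B3LYP-D3(BJ)/def2-SVP to B3LYP-D3(BJ)/def2-TZVP this step's reaction energy goes from -36.0 kcal/mol to -32.4 kcal/mol; the shift is +3.6 kcal/mol.

For this class (63 counted steps), the shift has its median at +2.9 kcal/mol; +2.2 kcal/mol to +3.5 kcal/mol holds eight of ten; this step, one of those counted, lies over that span.

For a further step of this class, the estimate of the reaction energy at B3LYP-D3(BJ)/def2-TZVP is the value at B3LYP-D3(BJ)/def2-SVP plus 2.9 kcal/mol, give or take 0.7 kcal/mol (how far that span reaches from its median); the margin is on the shift between the two levels alone, not on how accurate either level is.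

For this step the rule yields -36.0 kcal/mol plus 2.9 kcal/mol, that is -33.1 kcal/mol; the value computed at B3LYP-D3(BJ)/def2-TZVP is -32.4 kcal/mol; the two values lie 0.7 kcal/mol apart, inside the margin; since the margin is the span's longer side, a step beyond the end nearer the median can still lie inside it. B3LYP-D3(BJ)/def2-TZVP puts this step's reaction energy too high: on the same geometries ωB97M-V/def2-TZVP gives -45.2 kcal/mol.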